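The step `CCOC[CH:5]=[O+:2][BH3-:6]>>CCOC[CH2:5][O:2][BH2:6]` needs two bonds changed: H6-C5 forms and B6-H6 breaks, which carries H6 from boron to carbon. The reactant is the Lewis adduct of borane with ethoxyacetaldehyde. Its carbonyl oxygen, O2, is bonded to B6 and carries a formal positive charge, while B6 carries a formal negative charge and three hydrogens, H6 among them. C5 is the formyl carbon, double-bonded to O2. It bears one hydrogen and a methylene group, and this methylene carbon holds the ethoxy group through an ether oxygen. C5-O2 drops to a single bond in the product. There C5 is a methylene carbon bearing two hydrogens, B6 bears two hydrogens, and O2 joins C5 to B6 as a neutral oxygen, with both formal charges gone.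

We have computed 44 reactions of this reaction's class ourselves and counted them into a card (a summary in numbers, counted over reactions of one class); as drawn, each of them is a hydride shift from boron to carbon in the Lewis adduct of a borane and a carbonyl compound; all of them start from the adduct of an aldehyde whose formyl group stands on a CH2 group, and borane or dimethylborane, and have their barrier counted from that adduct, not from the free reactants. The level is ωB97M-V/def2-TZVP//B3LYP-D3(BJ)/def2-SVP in the gas phase, the energies are electronic, and a barrier counts from the minimum at the reactant end of the path. The card's barriers: median 12.6 kcal/mol; eight in ten from 9.7 kcal/mol to 14.0 kcal/mol. As an estimate for a member left out, the median of the others has a mean absolute error of 1.6 kcal/mol; for 73% of the members it lies within two kcal/mol. The other members' median gives this reaction 12.6 kcal/mol. This reaction's barrier from the calculation itself is 12.5 kcal/mol. Against the card's middle eight tenths this barrier lies inside the span. At 0.1 kcal/mol too high, the estimate's miss is smaller than the card's mean error of 1.6 kcal/mol. At the saddle point, for H6-C5 eight of ten of the card's reactions have 1.92 Å to 2.12 Å, the card estimates 2.03 Å, and the calculation gives 2.09 Å; for B6-H6 eight of ten of the card's reactions have 1.24 Å to 1.26 Å, the card estimates 1.25 Å, and the calculation gives 1.24 Å.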